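Look at the bonds you have to make and break in `C[S:5](C)=O.Fc1ccc([C:2](=[O:8])[O:7][OH:1])cc1>>C[S:5](C)(=O)=[O:1].Fc1ccc([C:2]([OH:8])=[O:7])cc1`: S5-O1 and H1-O8 form, while O1-H1 and O1-O7 break. As drawn, from left to right, this step is an oxidation of a sulfoxide to a sulfone by a peracid. The barrier is computed for the neutral sulfoxide and the neutral peracid in the gas phase, so it gives no rate, and this step alone does not show how a sulfoxide compares with its sulfide. What do you have at sulfur in `C[S:5](C)=O`? S5 carries two methyl groups and one oxygen, three neighbours in all, and it is the atom that takes up the new oxygen. Now the partner, `[O:8]=[C:2]([O:7][OH:1])c1ccc(F)cc1`: what is it made of? A benzene ring carries a fluorine and, para to it, the carbon C2. C2 is double-bonded to O8 and single-bonded to O7, and O7 is single-bonded to O1, which carries H1. That chain gives you the peroxide link, O1-O7, with the hydrogen on its outer oxygen. Which oxygen goes to sulfur? O1, the one bearing the hydrogen, and it parts from both its old partners, O7 and H1. Where does H1 go? To O8, the carbonyl oxygen at the other end of the acid group. What is new on the right? In `C[S:5](C)(=O)=[O:1]`, S5 bears two oxygens beside its two methyl groups. In `[O:7]=[C:2]([OH:8])c1ccc(F)cc1`, C2-O8 drops to a single bond and O7-C2 rises to a double bond, with O8 now bearing the former H1 and O7 now the carbonyl oxygen of a carboxylic acid. Gas phase, electronic energies, barriers from the separated molecules; the geometries come from B3LYP-D3(BJ)/def2-SVP. 19.6 kcal/mol at M06-2X/def2-TZVP, 16.4 kcal/mol at ωB97M-V/def2-TZVP: this step's barrier moves by -3.2 kcal/mol between the two. Its class, 44 steps computed alike, has a median of -3.4 kcal/mol for that change, with eight of ten from -3.8 kcal/mol to -3.1 kcal/mol: this step lies inside that span. For a next step of this class computed alike, add the class's median to its barrier at M06-2X/def2-TZVP and allow 0.4 kcal/mol either way for the barrier at ωB97M-V/def2-TZVP: eight of ten or more of the counted steps lay inside. With nothing added this step's barrier at M06-2X/def2-TZVP lies 3.2 kcal/mol from the one at ωB97M-V/def2-TZVP; the class's median brings it to 16.2 kcal/mol, which is 0.2 kcal/mol off: within the allowance. None of the 44 steps counted is this step.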